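The reactant `C[C:6](=[O:2])[SiH2:5]c1cccc(Cl)c1` has a carbonyl group at its reacting end: C6 carries a methyl group, a double bond to O2 and a single bond to Si5. Si5 bears two hydrogens and a benzene ring, and that ring carries one chlorine, meta to the silicon. The product as drawn is `C[C:6][O:2][SiH2:5]c1cccc(Cl)c1`. The step drawn here, read from left to right, is a 1,2-shift of silicon from carbon to oxygen in an acylsilane.

Three atoms take part in the change of bonding: Si5, C6 and O2. In the reactant they form an open chain with C6 in the middle, bonded to both of the others, and O2 has no bond to silicon. The two structures are isomers, and neither carries a formal charge. The methyl group remains on C6 in both structures. The benzene ring, its chlorine and the two hydrogens remain on Si5, and none of their bonds stands among those that change. In the ring, one carbon separates the carbon bearing the chlorine from the carbon bearing the silicon. Si5-O2 forms. Si5-C6 breaks. C6-O2 drops to a single bond. The new bond in the product joins O2 to Si5, and O2 now bears two single bonds, one to each of these neighbours. Si5 now has oxygen as its fourth substituent. C6 is left with two bonds as drawn, one to the methyl carbon and one to O2, and it bears no hydrogen.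

Counted from the reactant at its lowest located minimum: electronic energies, gas phase, geometries from B3LYP-D3(BJ)/def2-SVP throughout. At B3LYP-D3(BJ)/def2-SVP this step's barrier is 34.9 kcal/mol, at ωB97M-V/def2-TZVP 27.1 kcal/mol: a move by -7.8 kcal/mol. Among the 43 steps of its class computed alike the median move is -7.1 kcal/mol; between -7.8 kcal/mol and -6.7 kcal/mol lie eight of ten: this step lies at the lower edge of that span. The barrier at B3LYP-D3(BJ)/def2-SVP with the class's median added came within 0.7 kcal/mol of the barrier at ωB97M-V/def2-TZVP in eight of ten or more of these steps: allow for as much on a next step of the class. For this step too the sum came within the allowance: 27.8 kcal/mol, 0.7 kcal/mol from its barrier at ωB97M-V/def2-TZVP; taken as it is, the barrier at B3LYP-D3(BJ)/def2-SVP misses that at ωB97M-V/def2-TZVP by 7.8 kcal/mol; this step is one of the 43 steps counted.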